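`Fc1ccc([C:1]#[N+:6][O-:2])cc1.CO[C:5]#[CH:8]`

Let us start with what sits on the atoms we care about. On the left we have a nitrile oxide: C1 carries a para-fluorophenyl ring and is joined to N6, and N6 is joined to the terminal oxygen O2. N6 bears the formal positive charge and O2 the formal negative charge. In the alkyne, C5 carries a methoxy group and C8 carries a hydrogen.

We write the whole step on the board: `Fc1ccc([C:1]#[N+:6][O-:2])cc1.CO[C:5]#[CH:8]>>CO[c:5]1[o:2][n:6][c:1](-c2ccc(F)cc2)[cH:8]1`.

The step drawn here, read from left to right, is a 1,3-dipolar cycloaddition of a nitrile oxide to an alkyne.

Two bonds form, C1-C8 and O2-C5, and the product has a five-membered ring.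

Now for what the forecaster made of these structures. The forecaster reasoned that the oxygen of the methoxy group would push electron density onto C8. It reasoned that the barrier should therefore sit somewhat lower than for a plain terminal alkyne. The forecaster expected a strongly negative reaction energy because a triple bond and a dipole would become an aromatic heterocycle with two new sigma bonds.

Let us fix our convention before we put up any energy: unless something else is named, barriers are counted from the separated molecules and given in electronic energy, in the gas phase, at ωB97M-V/def2-TZVP//B3LYP-D3(BJ)/def2-SVP. For this saddle point the calculation gives a barrier that comes to 13.4 kcal/mol above the separated molecules, in electronic energy at ωB97M-V/def2-TZVP//B3LYP-D3(BJ)/def2-SVP in the gas phase.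

The blind forecast of 10.0 kcal/mol for the barrier in electronic energy above the separated molecules at ωB97M-V/def2-TZVP//B3LYP-D3(BJ)/def2-SVP in the gas phase lies 3.4 kcal/mol under the calculated value.

Next we walk through the kinds of energy, one at a time. Zero-point energy is the vibrational energy that a molecule keeps even in its lowest vibrational state. With that term included, we write a barrier that comes to 13.7 kcal/mol above the separated molecules, in electronic energy with zero-point energy at ωB97M-V/def2-TZVP//B3LYP-D3(BJ)/def2-SVP in the gas phase. Going from electronic energy to electronic energy with zero-point energy at B3LYP-D3(BJ)/def2-SVP in the gas phase moves the barrier, counted from the separated molecules, by 0.3 kcal/mol: the two values count as about the same.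

Enthalpy brings us to a barrier that comes to 13.5 kcal/mol above the separated molecules, in enthalpy at ωB97M-V/def2-TZVP//B3LYP-D3(BJ)/def2-SVP in the gas phase. Harmonic free energy puts on the board a barrier that comes to 25.0 kcal/mol above the separated molecules, in free energy (harmonic, 1 atm) at ωB97M-V/def2-TZVP//B3LYP-D3(BJ)/def2-SVP in the gas phase. Going from electronic energy to free energy (harmonic, 1 atm) at B3LYP-D3(BJ)/def2-SVP in the gas phase raises the barrier, counted from the separated molecules, by 11.6 kcal/mol.

Treating the low modes after Grimme, we arrive at a barrier that comes to 25.9 kcal/mol above the separated molecules, in free energy (low modes after Grimme, 1 atm) at ωB97M-V/def2-TZVP//B3LYP-D3(BJ)/def2-SVP in the gas phase. A change of standard state then takes us to a barrier that comes to 24.0 kcal/mol above the separated molecules, in free energy (low modes after Grimme, 1 M) at ωB97M-V/def2-TZVP//B3LYP-D3(BJ)/def2-SVP in the gas phase.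

Now we ask where the count begins. The reactant end of the path is a complex of the two partners, and from that minimum we count a barrier that comes to 18.7 kcal/mol above the complex of the two partners, in electronic energy at ωB97M-V/def2-TZVP//B3LYP-D3(BJ)/def2-SVP in the gas phase. With the low modes after Grimme in the free energy, the same starting point yields a barrier that comes to 19.6 kcal/mol above the complex of the two partners, in free energy (low modes after Grimme, 1 atm) at ωB97M-V/def2-TZVP//B3LYP-D3(BJ)/def2-SVP in the gas phase.

Last, we look at where the step leads. The two sides differ by a reaction energy that comes to -95.1 kcal/mol between the separate, relaxed molecules of the two sides, in electronic energy at ωB97M-V/def2-TZVP//B3LYP-D3(BJ)/def2-SVP in the gas phase. For that same pair of end points, the blind forecast of -66.0 kcal/mol for the reaction energy in electronic energy between the separate, relaxed molecules of the two sides at ωB97M-V/def2-TZVP//B3LYP-D3(BJ)/def2-SVP in the gas phase lies 29.1 kcal/mol over the calculated value. The path spans a reaction energy that comes to -89.8 kcal/mol between the minima at the two ends of the path, in electronic energy at ωB97M-V/def2-TZVP//B3LYP-D3(BJ)/def2-SVP in the gas phase. We also note a reaction energy that comes to -83.7 kcal/mol between the minima at the two ends of the path, in electronic energy at B3LYP-D3(BJ)/def2-SVP in the gas phase.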